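Start with the drawing: `N#C[C:10]1=[C:4](C=O)[O:3][C:2](=[O:1])[C:6]1=[O:7]>>N#C[C:10]([C:4](C=O)=[O:3])=[C:6]=[O:7].[C-:2]#[O+:1]`. The five-membered ring holds O3 between C4 and C2. C10 carries a cyano group and C4 a formyl group, and these two ring carbons share a double bond. C2 and C6 are bonded carbonyl carbons, with O1 on C2 and O7 on C6. What has to change? O3-C2 breaks and C2-C6 breaks, and C2 leaves with O1 as carbon monoxide. C10-C4 drops to a single bond, O3-C4 rises to a double bond, and C6-C10 rises to a double bond. The step drawn here, read from left to right, is a loss of carbon monoxide from a furan-2,3-dione to an alpha-oxoketene.

What could one foresee from the structures alone? The forecaster reasoned that the loss would be pericyclic in character. It expected the conjugated ring to give up some stabilization on opening. The forecaster expected the cyano group and the formyl group to pull electron density. It reasoned that this pull should stabilize the developing ketene and ease the climb somewhat. For the far end of the step, the forecaster reasoned that the triple bond of carbon monoxide and one cumulated double bond would be the only gains, mistakenly leaving out the new O3-C4 double bond. The forecaster thought a ketene comparatively high in energy. It expected three adjacent carbonyl-like carbons to repel one another, a mistaken premise, since in the product C10 separates C6 from C4 and the formyl carbon. The forecaster concluded that the products should lie above the reactant in electronic energy.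

Which energy, and counted from where? Unless something else is named, an energy here is an electronic energy at ωB97M-V/def2-TZVP on geometries from B3LYP-D3(BJ)/def2-SVP in the gas phase and a barrier is counted from the reactant at its lowest located minimum. How high, then, does the saddle point stand? The calculation places it at a 25.0 kcal/mol barrier in electronic energy above the reactant at its lowest located minimum at ωB97M-V/def2-TZVP//B3LYP-D3(BJ)/def2-SVP in the gas phase. The blind forecast of 31.0 kcal/mol for the barrier in electronic energy above the reactant at its lowest located minimum at ωB97M-V/def2-TZVP//B3LYP-D3(BJ)/def2-SVP in the gas phase was 6.0 kcal/mol too high.

But is a bare electronic energy the climb a molecule faces? Zero-point energy enters next, with a 22.3 kcal/mol barrier in electronic energy with zero-point energy above the reactant at its lowest located minimum at ωB97M-V/def2-TZVP//B3LYP-D3(BJ)/def2-SVP in the gas phase. Enthalpy comes after it, at a 23.1 kcal/mol barrier in enthalpy above the reactant at its lowest located minimum at ωB97M-V/def2-TZVP//B3LYP-D3(BJ)/def2-SVP in the gas phase. What does the free energy of activation stand for? It is the height of the saddle point above the reactant with all thermal terms included, the quantity that sets the rate of the step. The harmonic treatment arrives at a 20.9 kcal/mol barrier in free energy (harmonic, 1 atm) above the reactant at its lowest located minimum at ωB97M-V/def2-TZVP//B3LYP-D3(BJ)/def2-SVP in the gas phase. Treating the low modes apart leads to a 21.5 kcal/mol barrier in free energy (low modes after Grimme, 1 atm) above the reactant at its lowest located minimum at ωB97M-V/def2-TZVP//B3LYP-D3(BJ)/def2-SVP in the gas phase. The standard state comes last: the harmonic count stands at a 20.9 kcal/mol barrier in free energy (harmonic, 1 M) above the reactant at its lowest located minimum at ωB97M-V/def2-TZVP//B3LYP-D3(BJ)/def2-SVP in the gas phase, and the other count stands at a 21.5 kcal/mol barrier in free energy (low modes after Grimme, 1 M) above the reactant at its lowest located minimum at ωB97M-V/def2-TZVP//B3LYP-D3(BJ)/def2-SVP in the gas phase.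

Does the zero itself deserve a question? The minimum at the reactant end of the path is a starting point of its own, and from it the calculation finds a 25.0 kcal/mol barrier in electronic energy above the minimum at the reactant end of the path at ωB97M-V/def2-TZVP//B3LYP-D3(BJ)/def2-SVP in the gas phase.

What remains is where the step leads. The path closes with a 9.8 kcal/mol reaction energy in electronic energy between the minima at the two ends of the path at ωB97M-V/def2-TZVP//B3LYP-D3(BJ)/def2-SVP in the gas phase. The same two minima show a 17.6 kcal/mol reaction energy in electronic energy between the minima at the two ends of the path at B3LYP-D3(BJ)/def2-SVP in the gas phase. Separation brings a 7.6 kcal/mol reaction energy in electronic energy between the separate, relaxed molecules of the two sides at ωB97M-V/def2-TZVP//B3LYP-D3(BJ)/def2-SVP in the gas phase. The blind forecast of 6.0 kcal/mol for the reaction energy in electronic energy between the separate, relaxed molecules of the two sides at ωB97M-V/def2-TZVP//B3LYP-D3(BJ)/def2-SVP in the gas phase was 1.6 kcal/mol too low, which counts as a hit.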